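What can be said about this barrier before anything is computed for this molecule? The drawings come first. One partner is `C=CC`, with labels `C[CH:9]=[CH2:5]`. The other is `O=CNO`, with labels `O=[CH:1][NH:7]O`. The product is `C[C@@H:9]([CH:1]=O)[CH2:5][NH:7]O`.

Which bonds have to change? In the reactant drawing C1 is bonded to N7, and C9 is doubly bonded to C5. In the product C1 sits on C9 and N7 sits on C5. C9-C1 forms, C5-N7 forms, and N7-C1 breaks. C9-C5 drops to a single bond. The four reacting atoms C1, N7, C5 and C9 make up a ring of four atoms at the transition state.

Is there a group of related reactions to lean on, and what joins them?

The members of the class share this much: C9-C1 and C5-N7 form, N7-C1 breaks, and C9-C5 changes its bond order, from two reactant molecules, in the RGD1 data set, computed anew at B3LYP-D3(BJ)/def2-SVP. Nothing else is shared by rule. The numbers of the class are counted over 47 of the reactions of this class from the RGD1 data set that we have computed anew, each with a path of our own that joins its two ends.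

How long are the changing bonds at the saddle points of that group? For the carbon-carbon contact the count gives a median C9-C1 length of 1.78 Å at the transition states of the class. For the carbon-nitrogen contact it gives a median C5-N7 length of 2.02 Å, with a 10th-percentile C5-N7 length of 1.61 Å. The bond that is given up has a 10th-percentile N7-C1 length of 1.52 Å.

What do these counts say for the present pair, and what does its own saddle point show? For the carbon-carbon bond, the class card's estimate of 1.78 Å for C9-C1 at the transition state, made without this reaction, came out 0.13 Å too short. For the bond to nitrogen, the class card's estimate of 2.02 Å for C5-N7 at the transition state, made without this reaction, came out 0.02 Å too short. For the bond that opens, the class card's estimate of 1.54 Å for N7-C1 at the transition state, made without this reaction, came out 0.01 Å too long. The optimised saddle point itself has C9-C1 at 1.91 Å and C5-N7 at 2.04 Å and N7-C1 at 1.53 Å at the transition state. Set side by side, N7-C1 at the transition state, 1.53 Å, is shorter than C5-N7, 2.04 Å.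

How far has the change in these bonds come at that point? Lengths of unlike bonds do not answer this alone, and a measure of bonding is needed: bond orders are Wiberg bond orders in the IAO basis, at B3LYP-D3(BJ)/def2-SVP. By that measure, at the transition state, N7-C1 is less advanced than C9-C1. For the two bonds at nitrogen, C5-N7 and N7-C1 are about equally far along at the transition state. As for the place on the path, the transition state is central.

Now the energies, and with them a convention: what follows is electronic energy at ωB97M-V/def2-TZVP on geometries from B3LYP-D3(BJ)/def2-SVP in the gas phase wherever nothing else is named, with each barrier counted from the complex of the two partners.

Where does the anchor lie? The count over the group yields a median barrier of the class of 56.5 kcal/mol in electronic energy above the complex of the two partners. Toward the bottom of the spread stands a 10th-percentile barrier of the class of 45.6 kcal/mol.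

What follows for this pair of partners, with nothing of its own put in? Here the class card's estimate of 56.7 kcal/mol for the barrier in electronic energy above the complex of the two partners at ωB97M-V/def2-TZVP//B3LYP-D3(BJ)/def2-SVP in the gas phase, made without this reaction, came out 4.3 kcal/mol too high. How reliable is such a figure across the group? The test of the method returns a mean absolute error of 7.3 kcal/mol for the card's own estimate of the barrier in electronic energy (the median of the other members), each member left out in turn.

What does the path of this reaction itself give? Its saddle point stands at a barrier of 52.4 kcal/mol in electronic energy above the complex of the two partners at ωB97M-V/def2-TZVP//B3LYP-D3(BJ)/def2-SVP in the gas phase. From end to end the calculation finds a reaction energy of -7.6 kcal/mol in electronic energy between the minima at the two ends of the path at ωB97M-V/def2-TZVP//B3LYP-D3(BJ)/def2-SVP in the gas phase.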